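How big is the gap between two kinds of calculation for the barrier of this step, and what do I allow for on a next step of its kind?

Start with what sits on the reacting atoms in the reaction as drawn, `Brc1ccc([C@H:5]2[CH:8]=[CH:4][CH2:1]2)cc1>>Brc1ccc(/[CH:5]=[CH:8]/[CH:4]=[CH2:1])cc1`: C5 carries a para-bromophenyl group and one hydrogen, C8 and C4 carry one hydrogen each, and C1 carries two hydrogens. The step drawn here, read from left to right, is an electrocyclic ring opening of a cyclobutene.

Let us take the reactant slowly. The molecule holds one four-membered ring, all of carbon, and one benzene ring. Go round the carbon ring label by label: C5 is bonded to C8 and to C1, C8 is joined to C4 by the one double bond of that ring, and C4 is bonded to C1, which closes the circuit. C5 is the one stereocentre of the reactant, and the drawing gives it a defined configuration. The aryl group is attached to C5 through one of its ring carbons, and the bromine stands para to that carbon, on no reacting atom.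

Now the bonds between these atoms. C5-C1 breaks, and that opens the ring. C5-C8 rises to a double bond. C4-C1 rises to a double bond. C8-C4 drops to a single bond. No atom enters or leaves, so reactant and product are isomers.

The product is an open chain of four carbons, a diene: C5 now bears its aryl group and one hydrogen on a double bond drawn trans, and C1 ends the chain as a methylene.

Geometries from B3LYP-D3(BJ)/def2-SVP; on them electronic energies in the gas phase, barriers from the reactant at its lowest located minimum. Between B3LYP-D3(BJ)/def2-SVP and ωB97M-V/def2-TZVP this step's barrier moves by +4.0 kcal/mol: from 27.3 kcal/mol to 31.3 kcal/mol. Its class, 208 steps computed alike, has a median of +3.4 kcal/mol for that change, with eight of ten from +1.7 kcal/mol to +4.7 kcal/mol: this step lies inside that span. In eight of ten or more of these steps the class's median, added to the barrier at B3LYP-D3(BJ)/def2-SVP, gave the barrier at ωB97M-V/def2-TZVP to within 1.7 kcal/mol: on a next step of the class computed alike allow for that much. On this step itself 27.3 kcal/mol with the median added gives 30.7 kcal/mol, 0.6 kcal/mol from the 31.3 kcal/mol at ωB97M-V/def2-TZVP: within that allowance.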